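Question: for the reaction `CN(C)C(=O)[CH:3]=[N+:5]=[N-:2].CC(=O)[C:9]#[CH:8]>>CC(=O)[C:9]1=[CH:8][C@@H:3](C(=O)N(C)C)[N:5]=[N:2]1`, which bonds change, and how high is the barrier of this step?

Answer: C3 of the diazo compound `CN(C)C(=O)[CH:3]=[N+:5]=[N-:2]` carries one hydrogen and the dimethylamide group, whose carbonyl carbon is bonded directly to C3. C3 is double-bonded to N5, and N5 is double-bonded to the end nitrogen N2. As drawn, N5 bears a formal positive charge and N2 a formal negative charge. The three atoms C3, N5 and N2 form an open chain, with C3 at one end and N2 at the other. The other partner, `[CH:8]#[C:9]C(C)=O`, is an alkyne with a triple bond between C8 and C9. C8 is the end carbon and carries one hydrogen. C9 carries the acetyl group, whose carbonyl carbon is bonded directly to C9. Each partner thus has a carbonyl group next to a reacting carbon: the dimethylamide carbonyl beside C3, the acetyl carbonyl beside C9.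

Now the product, `CC(=O)[C:9]1=[CH:8][C@@H:3](C(=O)N(C)C)[N:5]=[N:2]1`. In it C3 is bonded to C8, the hydrogen-bearing alkyne carbon, and N2 is bonded to C9, the acetyl-bearing one, so the open chain and the alkyne have become one ring. The ring runs from C3 through N5, N2, C9 and C8 back to C3. Within it N5 and N2 are joined by a double bond, and so are C8 and C9. C3 keeps its hydrogen and its dimethylamide group and is drawn as a stereocentre, C8 keeps its hydrogen, and C9 keeps its acetyl group. The bonds of both carbonyl groups stand in the product as they stand in the two partners, and the product as drawn bears no formal charges. At the saddle point the reacting atoms form a ring of five atoms.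

No structure was relaxed in a solvent: each number there rests on single points at the gas-phase geometries and is set against the gas phase; energies are electronic, at B3LYP-D3(BJ)/def2-SVP, the barrier counted from the complex of the two partners; 0.5 kcal/mol or less counts as about the same. For this step the calculation finds a barrier of 17.3 kcal/mol in the gas phase. The conductor-like model lowers the barrier by 2.2 kcal/mol in acetonitrile and lowers it by 1.1 kcal/mol in toluene. SMD lowers the barrier by 2.2 kcal/mol in acetonitrile and lowers it by 1.2 kcal/mol in toluene. For each solvent the two continuum models, the conductor-like one and SMD, give barriers within 0.5 kcal/mol of each other. Charges are IAO charges. The labelled atoms are C3, N5 and N2 of the diazo chain and C8 and C9 of the alkyne: at them C3-C8 and N2-C9 form, C3-N5 drops to a single bond, and C8-C9 drops to a double bond. At the transition state the labelled atoms bear 0.20 e less charge, signs aside, than at the reactant end of the path. In every 100 steps computed alike whose labelled atoms bear over 0.10 e less charge, signs aside, at the transition state, acetonitrile in the conductor-like model lowers the barrier in 31, raises it in 33 and leaves it about the same in 36: this step belongs to the 31 with the lower barrier; in SMD acetonitrile lowers this step's barrier.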